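The ring of six atoms in which the bonds change belongs to this reaction: `FC(F)(F)[C:2](=[O:5])[O:1][CH2:8][CH:6]1CCCC1>>FC(F)(F)[C:2]([OH:5])=[O:1].C1CC[C:6](=[CH2:8])C1`. The step drawn here, read from left to right, is an ester pyrolysis (syn elimination of an acid from a carboxylic or carbonic ester). Read in order, the ring runs H6, O5, C2, O1, C8, C6 and back to H6. The left side is a single molecule, `[O:5]=[C:2]([O:1][CH2:8][CH:6]1CCCC1)C(F)(F)F`, the trifluoroacetate ester of cyclopentylmethanol. In it O5 is the carbonyl oxygen of the ester group, and O1 is the ester oxygen that bears the methylene carbon C8. The carbon C2 bears the trifluoromethyl group. C6 is the ring carbon of the cyclopentyl group, and H6 is the one hydrogen it carries. The right side holds two molecules. One is `[O:1]=[C:2]([OH:5])C(F)(F)F`, trifluoroacetic acid, and the other is `[CH2:8]=[C:6]1CCCC1`, methylenecyclopentane, a hydrocarbon with a ring of five carbons. New on the product side is the bond H6-O5, and O5 is now the hydroxyl oxygen of the acid. Gone are H6-C6 and C8-O1. C6-C8 rises to a double bond, which lies outside the ring with C8 as its methylene end. O1-C2 rises to a double bond and C2-O5 drops to a single bond, and O1 is now the carbonyl oxygen of the acid. The class is one in which one molecule becomes two; a single level serves throughout, B3LYP-D3(BJ)/def2-SVP in the gas phase, for geometries and harmonic frequencies too; for both reaction energies the reactant side's energy is taken off the product side's: a difference between the separate, relaxed molecules of the two sides; 298.15 K, every species an ideal gas at 1 atm. The electronic reaction energy of this step, 19.5 kcal/mol, becomes 4.9 kcal/mol in free energy: the correction amounts to -14.6 kcal/mol. The entropy term alone comes to -11.4 kcal/mol: two molecules move and turn freely where one did, and what was vibration is now free motion; beside the entropy term stands -3.2 kcal/mol of zero-point energy and thermal enthalpy. Taking every class together, over 8,144 computed steps in which one molecule becomes two, none larger than 24 non-hydrogen atoms, the corrections have their median at -15.1 kcal/mol; -17.1 kcal/mol to -13.3 kcal/mol holds four in five; without a class to go by, the estimate is the electronic reaction energy less 15.1 kcal/mol, give or take 2.0 kcal/mol. That margin comes from the steps counted, most of which lose a small molecule, and does not hold for every class: many steps that split a molecule take off about 18 kcal/mol. -14.9 kcal/mol is the median correction of 226 counted steps of this one class; four in five of them lie from -15.9 kcal/mol to -14.0 kcal/mol; this step lies inside that range. The class's rule gives a further step's reaction energy in free energy as its electronic reaction energy less 14.9 kcal/mol, give or take 1.0 kcal/mol, as far as that range reaches from the median; the two margins come from how far the corrections scatter; the error of the level itself is in neither. On this step the coarser rule gives 4.4 kcal/mol against 4.9 kcal/mol computed: 0.5 kcal/mol apart, inside the coarser rule's margin of 2.0 kcal/mol. By the class's median, 19.5 kcal/mol less 14.9 kcal/mol, the estimate for this step is 4.6 kcal/mol: a gap of 0.3 kcal/mol to the computed 4.9 kcal/mol, inside the class's margin of 1.0 kcal/mol; here the class's rule comes nearer.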